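Question: how does the six-carbon chain of `C=CCCC(=C)c1ccccc1Cl` rearrange through the boat-shaped transition state, where on the path does that transition state lie, and what does the climb cost?

Start with the labelled reactant, `Clc1ccccc1[C:7]([CH2:9][CH2:1][CH:2]=[CH2:4])=[CH2:8]`. C7 carries the chlorophenyl ring, and the chlorine sits on the ring carbon next to the point of attachment. C7 is doubly bonded to the methylene C8 and singly bonded to the methylene C9. C9 is joined to the methylene C1, C1 to C2, and C2 is doubly bonded to the terminal methylene C4. The chain therefore has a double bond at each end and a single bond, C1-C9, in its middle. In the product `Clc1ccccc1[C:7](=[CH2:9])[CH2:8][CH2:4][CH:2]=[CH2:1]` the two chain ends are joined: C4-C8 forms and C1-C9 breaks. C2-C1 rises to a double bond, and so does C9-C7. C4-C2 drops to a single bond, as does C7-C8. Without the labels, reactant and product are the same molecule. The reacting atoms form a ring of six atoms at the transition state, and its shape is a boat.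

What would one expect from these structures alone? The forecaster reasoned that identical end points of equal energy should put the transition state at the midpoint of the path. It reasoned that the aryl group, attached to an inner carbon of the chain and to neither end of the two sigma bonds, would not tip the balance between making and breaking. The two bonds were therefore expected to change together, and the path was expected to run through one saddle point with no intermediate. For the height, the forecaster argued that the boat arrangement should cost more than the chair alternative. It thought that the aryl group on C7 would give some of this back by stabilising radical-like character at the inner carbons, and that the ortho chlorine would only twist the ring a little out of conjugation.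

Now the calculation. Two conventions come in at this point: the level is B3LYP-D3(BJ)/def2-SVP in the gas phase and the energies are given in electronic energy, unless something else is named; a barrier is counted from the minimum at the reactant end of the path. Further, the bond orders are of Wiberg's kind, in the IAO basis and the charges are IAO charges.

Follow the path from the reactant end and watch the sigma bonds of the chain. Near the start of the stretch, at 5% of the stretch of the path in which the bonds change the electronic energy at B3LYP-D3(BJ)/def2-SVP in the gas phase is 17.4 kcal/mol above the minimum at the reactant end of the path, with C4-C8 at 2.60 Å (bond order 0.05), C1-C9 at 1.66 Å (0.91). Next comes a point near the product end of the stretch: at 97% of that stretch the energy is 18.4 kcal/mol, with C4-C8 at 1.64 Å (bond order 0.92), C1-C9 at 2.60 Å (0.05).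

Where does the saddle point stand between these two points? The transition state lies at 51% of the stretch of the path in which the bonds change. On its position, the blind forecast that the transition state would be central holds: judged by how far the bond changes have come, the transition state is central.

How do the two bonds share the stretch? C1-C9 reaches half of its change at 46% of the stretch of the path in which the bonds change. For the new bond, C4-C8 reaches half of its change at 54% of that stretch. As to the sequence: the blind forecast that the two bonds would change together along the path has the numbers leaning against it: they put the breaking of C1-C9 ahead of the forming of C4-C8, though not by enough on every measure for a firm call. The forecast that the path would run in one stage holds: along the path the bonds change in one stage.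

How high is the top of the path? The optimised saddle point corresponds to a 38.6 kcal/mol barrier in electronic energy above the minimum at the reactant end of the path at B3LYP-D3(BJ)/def2-SVP in the gas phase. A single-point energy on the same geometries yields a 44.6 kcal/mol barrier in electronic energy above the minimum at the reactant end of the path at ωB97M-V/def2-TZVP//B3LYP-D3(BJ)/def2-SVP in the gas phase. Concerning the height, the blind forecast of 39.0 kcal/mol for the barrier in electronic energy above the minimum at the reactant end of the path at B3LYP-D3(BJ)/def2-SVP in the gas phase was 0.4 kcal/mol too high, which counts as a hit.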